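Two bonds have to be made in `O=c1o[cH:1][c:6](Cl)[cH:8][cH:2]1.[CH:5]#[CH:3]>>O=C1O[C@H:1]2[C:6](Cl)=[CH:8][C@@H:2]1[CH:5]=[CH:3]2`: C2-C5 and C1-C3. None has to be broken. On the left stand a six-membered ring with one oxygen atom in it, `O=c1[cH:2][cH:8][c:6](Cl)[cH:1]o1`, and the two-carbon molecule `[CH:5]#[CH:3]`. As drawn, from left to right, this step is a Diels-Alder reaction of a 2-pyrone with an alkyne. In the ring, the carbons C1, C6, C8 and C2 form an unbroken chain, with C1 and C2 at its two ends. These two ends have different neighbours: C1 is bonded to the ring oxygen, C2 to the carbonyl carbon. The chlorine atom sits on C6, next to C1, and C8 carries a hydrogen. The alkyne contributes C5 and C3, each with one hydrogen. The new bonds join the ends of the chain to these two carbons. The product `O=C1O[C@@H:1]2[CH:3]=[CH:5][C@H:2]1[CH:8]=[C:6]2Cl` holds a six-membered ring of carbon atoms. The ester group links C1 and C2 across that ring. Both C1 and C2 are drawn as stereocentres there. Throughout, bond orders are Wiberg bond orders in the IAO basis. The drawings also demand changes among the existing bonds. C5-C3 drops from a triple to a double bond. C8-C6 rises to a double bond, and C6-C1 and C2-C8 each drop to a single bond. Unless something else is named, an energy here is an electronic energy at B3LYP-D3(BJ)/def2-SVP in the gas phase, and a barrier is counted from the complex of the two partners. Along the path, the pairs to watch are C2 with C5 and C1 with C3. At 2% of the stretch of the path in which the bonds change the electronic energy at B3LYP-D3(BJ)/def2-SVP in the gas phase is 10.5 kcal/mol above the complex of the two partners, with C2-C5 at 2.67 Å (bond order 0.05), C1-C3 at 2.59 Å (0.06). Where on this stretch does the transition state lie? The transition state lies at 39% of the stretch of the path in which the bonds change. How high does the transition state stand? The calculation gives a barrier in electronic energy above the complex of the two partners at B3LYP-D3(BJ)/def2-SVP in the gas phase that comes to 22.1 kcal/mol. Beside it stands a barrier in electronic energy above the complex of the two partners at ωB97M-V/def2-TZVP//B3LYP-D3(BJ)/def2-SVP in the gas phase that comes to 24.8 kcal/mol. How far have the two forming bonds changed at the transition state? The two forming bonds have made 33% of their change in bond order at the transition state, on average: by that measure (under 40% early, over 60% late) it is early; where it lies on the way, in per cent of the stretch, is another measure. The path has a single stage. The atoms to look at next are again C2 with C5 and C1 with C3. At 76% of the stretch of the path in which the bonds change the electronic energy at B3LYP-D3(BJ)/def2-SVP in the gas phase is 3.5 kcal/mol below the complex of the two partners, with C2-C5 at 1.96 Å (bond order 0.75), C1-C3 at 1.74 Å (0.85). At 76% of that stretch the path is not yet at its end: the energy there lies 32.7 kcal/mol above the minimum at the product end of the path. The step as a whole has a reaction energy of -36.2 kcal/mol in electronic energy between the minima at the two ends of the path at B3LYP-D3(BJ)/def2-SVP in the gas phase.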